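Two bonds have to be broken in `c1ccc([C:3]2=[CH:2][C:8](=[O:7])[C:10](=[O:6])[O:5]2)c(C2OCCO2)c1>>c1ccc([C:3]([CH:2]=[C:8]=[O:7])=[O:5])c(C2OCCO2)c1.[C-:10]#[O+:6]`: O5-C10 and C10-C8. As drawn, from left to right, this step is a loss of carbon monoxide from a furan-2,3-dione to an alpha-oxoketene. The product side holds no bond between a pair of atoms that is unbonded on the left. The left side is one molecule, `[O:7]=[C:8]1[CH:2]=[C:3](c2ccccc2C2OCCO2)[O:5][C:10]1=[O:6]`, built on a five-membered ring of four carbons and one oxygen: C3, C2, C8, C10 and O5. C3 and C2 share the ring's carbon-carbon double bond, and C2 carries one hydrogen. C8 and C10 are neighbouring carbonyl carbons, C8 bearing O7 and C10 bearing O6, and C10 is also joined to the ring oxygen O5. C3 carries a benzene ring, and the benzene carbon next to that point of attachment bears an acetal carbon, which has one hydrogen and belongs to a five-membered ring with two oxygens and a two-carbon chain. The right side is two molecules. In the open-chain `[O:7]=[C:8]=[CH:2][C:3](=[O:5])c1ccccc1C1OCCO1`, O5-C3 rises to a double bond, which makes C3 a ketone carbon attached to the benzene ring. C2-C3 drops to a single bond and C8-C2 rises to a double bond, giving the chain of C2, C8 and O7 with its two adjacent double bonds. The second molecule, `[C-:10]#[O+:6]`, is carbon monoxide: C10 and O6, double-bonded in the ring, are triple-bonded here, with a formal negative charge on C10 and a formal positive charge on O6.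

By reaction energy is meant the difference between the separate, relaxed molecules of the two sides; the comparison is of electronic energies in the gas phase; only the level of the energy changes: the geometries are those of B3LYP-D3(BJ)/def2-SVP. From B3LYP-D3(BJ)/def2-SVP to B3LYP-D3(BJ)/def2-TZVP this step's reaction energy goes from 22.1 kcal/mol to 14.8 kcal/mol: the reaction energy shifts by -7.3 kcal/mol. Within the class, over 350 counted steps, the shift has a median of -6.6 kcal/mol, eight of ten from -7.7 kcal/mol to -6.1 kcal/mol; this step, one of those counted, lies inside that span. On a further step of the class, take 6.6 kcal/mol off the value at B3LYP-D3(BJ)/def2-SVP, and the result estimates its reaction energy at B3LYP-D3(BJ)/def2-TZVP, with a margin of 1.1 kcal/mol, as far as that span reaches from the median; it is the shift's spread that the margin measures: how near either level comes to the true value is another matter. Worked on this step, 22.1 kcal/mol less 6.6 kcal/mol makes 15.5 kcal/mol, against 14.8 kcal/mol at B3LYP-D3(BJ)/def2-TZVP; the difference, 0.7 kcal/mol, is inside the margin.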